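At the reactant end of the path, before any bond has started to change, all the atoms stand in the one molecule on the left of the reaction `CCC[C@@:4]1([N:7](C)C)[N:6]=[N:5]1>>CCC[C:4][N:7](C)C.[N:6]#[N:5]`. As drawn, from left to right, this step is a loss of dinitrogen from a diazirine to a carbene. The reactant is `CCCC1(N(C)C)N=N1`, and its ring has three atoms, one carbon and two nitrogens. In the labelled structure `CCC[C@@:4]1([N:7](C)C)[N:6]=[N:5]1`, C4 is the ring carbon, and N5 and N6 are the ring nitrogens, joined to each other by a drawn double bond. C4 is bonded to four atoms: N5, N6, N7 and the methylene end of a propyl group. Two groups sit on C4 outside the ring. One is the propyl group, a straight chain of three carbons. The other is a dimethylamino group, whose nitrogen N7 carries two methyl groups and no hydrogen. C4 itself carries no hydrogen, and N5 and N6 carry no substituent.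

The right side of the reaction holds two molecules. The carbene is `CCC[C]N(C)C`, labelled `CCC[C:4][N:7](C)C`: C4 is bonded to two atoms, N7 and the methylene end of the propyl group, and it carries no formal charge. The other product, `[N:6]#[N:5]`, is dinitrogen, made of N5 and N6 and drawn with a triple bond. Neither product holds a ring.

Two bonds break in this step: C4-N6 breaks and C4-N5 breaks. No bond forms as drawn. N5 and N6 stay joined, with N6-N5 drawn double in the reactant and triple in the product. C4-N7 is drawn as a single bond on both sides, and the propyl group stays attached to C4. The hydrogens stay on the carbons that carry them in the reactant. The atoms whose drawn bonds change are therefore C4, N5 and N6, and the propyl and dimethylamino groups stand on the carbon of that set. Between the two ends of the path lies the saddle point, and the question for this step is how much of the change at C4-N6 and C4-N5 has happened there.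

At B3LYP-D3(BJ)/def2-SVP in the gas phase: electronic energies, counted from the minimum at the reactant end of the path; a bond's progress is the share made of its change in Wiberg bond order between the path's two ends. The barrier comes to 17.1 kcal/mol, the reaction energy to -17.1 kcal/mol. The saddle point has C4-N6 at 1.97 Å (bond order 0.53) and C4-N5 at 1.67 Å (bond order 0.74). At the saddle point the two breaking bonds have come 32% of their way on the mean; its class, 54 steps computed alike, has a median of 37%, with eight of ten from 31% to 42%: this step lies at the lower edge of that span, within a point of its end. Of these steps the half with a reaction energy of +2.2 kcal/mol or under has its saddle points at a median of 35%, the other half at 41%: in this class the bonds have come less far at the saddle points of the steps with the lower reaction energies; this step is of the half with the lower reaction energies. Its class beside two others computed alike, in the order of their median reaction energies; each gives that median and the median of how far the bonds have come at the saddle points: 69 steps of the kind a 1,3-dipolar cycloaddition of a nitrile ylide to an alkyne: -89.7 kcal/mol, 17%; 176 steps of the kind a 6 pi electrocyclic ring closure: -22.7 kcal/mol, 40%; this step's own class, 54 steps: +2.2 kcal/mol, 37%. Within 6 points of the median of this step's class: there lie eight of ten or more of its steps, and so much a next step of the class has to allow for; less far the lower that next step's reaction energy. At the more reliable ωB97M-V/def2-TZVP the median reaction energy for this step's class would be about -3 kcal/mol in place of +2.2 kcal/mol, so over half of the steps counted for it are downhill, not uphill.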